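In `FC(F)[C:9](/[CH:5]=[CH:6]/CCCC[CH:3]=[CH2:1])=[CH2:2]>>FC(F)[C:9]1=[CH:5][C@H:6]2CCCC[C@H:3]2[CH2:1][CH2:2]1` the forecaster pictured a conjugated unit running from C2 through C9 and C5 to C6 that would meet the terminal alkene C3-C1 across a four-carbon tether. As drawn, from left to right, this step is an intramolecular Diels-Alder reaction. Two bonds form, C6-C3 and C2-C1. In the drawing, C5-C9 rises to a double bond, while C6-C5, C9-C2 and C3-C1 each drop to a single bond. The drawn product holds two six-membered rings fused at one bond, and the difluoromethyl group stands on C9 on both sides of the arrow.

The forecaster judged neither partner to be electronically activated. It reasoned that the difluoromethyl group would withdraw electron density only mildly and would slow the step slightly, if at all. The tether should remove the translational cost of bringing the partners together, but the barrier should stay that of an essentially unactivated hydrocarbon system. The forecaster expected eclipsing in the cis arrangement to add some further cost. It reasoned that an alkyl substituent on each carbon would leave C6-C3 the longer bond. It also reasoned that two unsubstituted ends would make C2-C1 the shorter one. The forecaster concluded that both bonds at typical forming distances would place the transition state midway between reactant and product.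

The height of the climb comes first. Energies are given in electronic energy at ωB97X-D/def2-TZVP//B3LYP-D3(BJ)/def2-SVP in the gas phase and a barrier is counted from the minimum at the reactant end of the path, unless something else is named. Going from the gas phase to the SMD (solvation model based on density) continuum model of acetonitrile at B3LYP-D3(BJ)/def2-SVP, in electronic energy, moves the barrier, counted from the reactant at its lowest located minimum, by 0.2 kcal/mol: the two values count as about the same. Going from the gas phase to the SMD (solvation model based on density) continuum model of toluene at B3LYP-D3(BJ)/def2-SVP, in electronic energy, moves the barrier, counted from the reactant at its lowest located minimum, by 0.0 kcal/mol: the two values count as about the same. On the geometries optimised at B3LYP-D3(BJ)/def2-SVP, the saddle point's and those of the minima on both sides, the barrier in electronic energy above the minimum at the reactant end of the path in the gas phase comes to 20.3 kcal/mol at B3LYP-D3(BJ)/def2-SVP, 23.0 kcal/mol at M06-2X/6-31G(d), 18.4 kcal/mol at PBE0-D3(BJ)/def2-SVP, 25.7 kcal/mol at ωB97X-D/6-311+G(d,p) and 26.6 kcal/mol at ωB97X-D/def2-TZVP. The blind forecast of 27.0 kcal/mol for the barrier in electronic energy above the minimum at the reactant end of the path at ωB97X-D/def2-TZVP//B3LYP-D3(BJ)/def2-SVP in the gas phase was 0.4 kcal/mol too high, which counts as a hit. Across the whole step the calculation has a reaction energy of -40.6 kcal/mol at ωB97X-D/def2-TZVP//B3LYP-D3(BJ)/def2-SVP in the gas phase, in electronic energy, between the minima at the two ends of the path.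

Next comes the geometry. The path runs in one stage, and the optimised saddle point, with its cis ring fusion, has a single imaginary frequency of 466i cm-1. In that mode, C6-C3 makes up 37% of the stretching of the two forming bonds in the imaginary mode, and C2-C1 makes up 63% of the stretching of the two forming bonds in the imaginary mode. For the bond at the ring fusion, the structure has C6-C3 at 2.37 Å at the transition state; the forecast of 2.35 Å for C6-C3 was 0.02 Å too short, which counts as a hit. The bond between the two methylene ends stands with C2-C1 at 2.17 Å; the forecast of 2.20 Å for C2-C1 was 0.03 Å too long, which counts as a hit. The path ends with C6-C3 at 1.54 Å at the product end of the path and C2-C1 at 1.54 Å.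

The electrons give a second view of the same structure. By bond order is meant the Wiberg bond order in the IAO basis, by charge the IAO charge, at B3LYP-D3(BJ)/def2-SVP. The two new bonds appear with a C6-C3 bond order of 0.29 at the transition state and a C2-C1 bond order of 0.39. Along the conjugated chain the saddle point has a C6-C5 bond order of 1.54, a C5-C9 bond order of 1.32 and a C9-C2 bond order of 1.47, and the alkene has a C3-C1 bond order of 1.54. The methylene ends start with -0.28 e on C2 at the reactant end of the path and -0.30 e on C1. At the saddle point they carry -0.24 e on C2 at the transition state and -0.28 e on C1.

How far has the step come at the saddle point? C6-C3 has made 30% of its change in bond order, and C2-C1 has made 39% of its change in bond order. On average the two forming bonds stand at 34% of their change in bond order; the blind forecast that the transition state would be central does not hold: the transition state is early.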